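As drawn in `C[C@@H]1[N:1]=[CH:6][O:3][CH2:4]1>>C[C@@H]1[N:1]([CH:6]=[O:3])[CH2:4]1`, a methyl group sits on the ring carbon next to N1, and that same carbon also carries C4, a methylene group; C6 bears one hydrogen. The class of this step gathers steps that start from one molecule, drawn from two public data sets and recomputed alike, in each of which, as here, a carbon-nitrogen bond forms, a carbon-oxygen bond breaks, a carbon-oxygen single bond becomes a double bond and a carbon-nitrogen double bond becomes a single bond. The sorting looks at the changing bonds and at which of them share an atom, at nothing beyond in the molecule; the members hold up to 9 non-hydrogen atoms.

What is the reactant? It is a five-membered ring of N1, C6, O3, C4 and the methyl-bearing carbon. A double bond joins N1 to C6, and O3 links C6 to C4. C6 stands between the nitrogen and the oxygen, and N1 carries no hydrogen. No atom bears a formal charge on either side of the arrow, and the two molecules are isomers.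

Which bonds change? C4-N1 forms and C4-O3 is lost. O3-C6 rises to a double bond, and C6-N1 drops to a single bond. At the saddle point the reacting atoms N1, C6, O3 and C4 form a ring of four atoms.

What is new in the product? A three-membered ring now joins N1, C4 and the methyl-bearing carbon, and N1 bears a formyl group made up of C6, its hydrogen and O3.

The geometries come from B3LYP-D3(BJ)/def2-SVP; the barriers, electronic energies in the gas phase, count from the minimum at the reactant end of the path.

This step's barrier is 56.9 kcal/mol at B3LYP/def2-SVP and 56.7 kcal/mol at B3LYP-D3(BJ)/def2-SVP: it moves by -0.2 kcal/mol. That move has a median of -0.5 kcal/mol in its class (50 steps computed alike) and runs from -1.0 kcal/mol to -0.1 kcal/mol in eight of ten: this step lies inside that span. In the median the class hardly moves, by -0.5 kcal/mol: what matters is the allowance; take the barrier at B3LYP/def2-SVP of a next step computed alike and add the median of its class; the barrier at B3LYP-D3(BJ)/def2-SVP should lie within 0.5 kcal/mol of that: in the class itself that held for eight of ten or more of the steps. This step's own barriers, 56.9 kcal/mol at B3LYP/def2-SVP and 56.7 kcal/mol at B3LYP-D3(BJ)/def2-SVP, differ by 0.2 kcal/mol; adding the median gives 56.4 kcal/mol and leaves 0.3 kcal/mol: within the allowance; on this step the median added makes the miss larger, not smaller. This step is itself among the 50 steps counted.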